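`O=[CH:7][N:8]1C[CH2:1]C1`

Student: How far apart do the two barriers of this step lie, and what do I allow for on a next step like it?

Tutor: Begin with the drawing, where a formyl group sits on the ring nitrogen N8 and the reacting carbon C1 bears two hydrogens, H1 among them: `O=[CH:7][N:8]1C[CH2:1]C1>>O=[CH:7][NH+:8]1C[CH-:1]C1`. A class here gathers steps in which the same bonds change; in this step a hydrogen-nitrogen bond forms and a carbon-hydrogen bond breaks; its fellow members are steps that start from one molecule, from two public data sets, recomputed here. Membership goes by the changing bonds and by which of them share an atom, not by what else the molecule bears; the largest member has 9 non-hydrogen atoms.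

The reactant `O=[CH:7][N:8]1C[CH2:1]C1` is a saturated ring of four atoms, one nitrogen and three carbons. Two further methylene groups flank N8, and C1 is the carbon that joins them, so C1 and N8 share no bond in the ring. The formyl carbon C7 carries a doubly bonded oxygen and one hydrogen, and it is the third substituent on N8, which bears no hydrogen and no formal charge as drawn. C1 bears nothing beyond its two ring bonds and its two hydrogens. In this step N8-H1 forms and C1-H1 breaks, with H1 the one atom that changes partner. The product has the former H1 on N8, which now carries a positive formal charge, and C1, with one hydrogen left, carries a negative formal charge: `O=C[NH+]1C[CH-]C1`.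

Gas phase, electronic energies, barriers from the minimum at the reactant end of the path; the geometries come from B3LYP-D3(BJ)/def2-SVP. 95.0 kcal/mol at B3LYP-D3(BJ)/def2-SVP, 93.8 kcal/mol at ωB97M-V/def2-TZVP: this step's barrier moves by -1.2 kcal/mol between the two. In its class, 223 steps computed alike, the same change comes to -0.8 kcal/mol in the median and to between -2.2 kcal/mol and +1.9 kcal/mol in eight of ten: this step lies inside that span. Here the allowance outweighs the class's median move, -0.8 kcal/mol; for a next step computed alike expect the barrier at ωB97M-V/def2-TZVP within 2.7 kcal/mol of its barrier at B3LYP-D3(BJ)/def2-SVP plus the class's median: of the steps counted, eight of ten or more bear that out. With nothing added this step's barrier at B3LYP-D3(BJ)/def2-SVP lies 1.2 kcal/mol from the one at ωB97M-V/def2-TZVP; the class's median brings it to 94.2 kcal/mol, which is 0.4 kcal/mol off: within the allowance. This step is one of the 223 steps counted.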